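`CC[N:5]=[N+:3]=[N-:6].C[C:7]([N+](=O)[O-])=[CH2:8]`

How far along its path does the saddle point of this step lie, and where does that place the step among its like?

At the saddle point the reacting atoms N5, N3, N6, C7 and C8 form a ring of five atoms, and they are the labelled atoms of the reaction `CC[N:5]=[N+:3]=[N-:6].C[C:7]([N+](=O)[O-])=[CH2:8]>>CC[N:5]1[N:3]=[N:6][C@@:7](C)([N+](=O)[O-])[CH2:8]1`. The step drawn here, read from left to right, is a 1,3-dipolar cycloaddition of an azide to an alkene.

The azide is ethyl azide, `CC[N:5]=[N+:3]=[N-:6]`, a chain of three nitrogens. N5 carries the ethyl group and is drawn with a double bond to N3. N3, the central nitrogen, carries the formal positive charge. N6, the terminal nitrogen, carries the formal negative charge and bears no substituent. In the alkene, `C[C:7]([N+](=O)[O-])=[CH2:8]`, C7 and C8 are joined by the double bond. C7 carries a methyl group and a nitro group, with the nitrogen of the nitro group bonded directly to C7. C8 is a methylene end with two hydrogens.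

Two bonds form between the two molecules. N5-C8 forms, and this joins the nitrogen bearing the ethyl group to the methylene end. N6-C7 forms, and this joins the unsubstituted terminal nitrogen to the carbon bearing the methyl and nitro groups. N5-N3 drops to a single bond, and C8-C7 drops to a single bond. N3-N6 is drawn as a double bond on each side of the arrow.

The product, `CC[N:5]1[N:3]=[N:6][C@@:7](C)([N+](=O)[O-])[CH2:8]1`, is a five-membered ring of three nitrogens and two carbons. N5 keeps its ethyl group and now has three neighbours: the ethyl carbon, N3 and C8. C8 remains a methylene, now lying between C7 and N5. C7 now has four different neighbours: N6, C8, the methyl carbon and the nitrogen of the nitro group, and the product is drawn with one configuration at this carbon. The formal charges of the azide are gone from the ring, and the nitro group keeps its own.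

A bond's progress is the share made of its change in Wiberg bond order from end to end of the path; the energies, electronic, in the gas phase, at B3LYP-D3(BJ)/def2-SVP, count from the complex of the two partners. The step has a barrier of 17.4 kcal/mol and a reaction energy of -19.6 kcal/mol. At the saddle point N5-C8 measures 2.02 Å (bond order 0.41) and N6-C7 measures 2.27 Å (bond order 0.28). There the two forming bonds have come 35% of their way on the mean; in its class, 434 steps computed alike, the median is 35% and eight of ten lie between 26% and 39%: this step lies inside that span. Of these steps the half with a reaction energy of -21.0 kcal/mol or under has its saddle points at a median of 34%, the other half at 37%: in this class the bonds have come less far at the saddle points of the more downhill steps; this step is of the less downhill half. From class to class: of the 87 classes computed alike, the third whose median reaction energies are the most downhill (-107.9 kcal/mol to -31.5 kcal/mol) has its classes' saddle points at a median of 27%, the middle third 39%, the third at the uphill end (-9.5 kcal/mol to +39.7 kcal/mol) 51%; this step's class, at -21.0 kcal/mol, is of the middle third; for related steps textbooks know this direction, the more downhill the earlier the saddle point, as the Hammond postulate. On a next step of this step's class allow for 9 points to either side of the class's median: eight of ten or more of its steps lie within that; less far the more downhill that next step is.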